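Take the reaction as drawn, and start with the groups on the reacting atoms: `COC(OC)[C:3](=[O:8])[N-:7][N+:5]#[C:9]c1ccccc1>>COC(OC)[c:3]1[o:8][c:9](-c2ccccc2)[n:5][n:7]1`. The step drawn here, read from left to right, is a ring closure of an N-acyl nitrile imine to a 1,3,4-oxadiazole.

What sits at C9? A phenyl group, and beyond that C9 has only its triple bond to N5. N5 bears the formal positive charge, and its neighbour N7 bears the formal negative charge. What else is N7 bonded to? The carbonyl carbon C3, which has O8 doubly bonded to it. C3 also carries a dimethoxymethyl group: one carbon with two methoxy groups and one hydrogen. You are looking at an open chain of five atoms, O8, C3, N7, N5 and C9, and its two ends, O8 and C9, are unbonded in the reactant.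

Which bond has to form? C9-O8 is the one new bond of the step, and it closes a five-membered ring. What happens to the bonds in between? In the drawing, C3-O8 drops to a single bond. N7-C3 rises to a double bond. C9-N5, triple in the reactant, is a double bond in the product. And the formal charges? The two on N5 and N7 are gone in the oxadiazole. O8 is now bonded to both C3 and C9.

Every barrier here is an electronic energy at B3LYP-D3(BJ)/def2-SVP; every barrier is taken from the reactant at its lowest located minimum; the structures are the gas-phase ones throughout, and a solvent model is laid on them in single-point calculations. In the gas phase this step's barrier is 5.7 kcal/mol; in a conductor-like polarizable continuum model of toluene it is 6.6 kcal/mol; the shift with the change of medium is +0.9 kcal/mol. In the class as counted, 134 steps, the same change of medium shifts the barrier by +0.8 kcal/mol in the median, and by +0.3 kcal/mol to +1.0 kcal/mol in eight of ten; this step, itself counted, lies within that span. Turning to a further step of this class, the barrier in the gas phase plus 0.8 kcal/mol serves as the estimate of the one in the conductor-like model of toluene; the margin on that is 0.5 kcal/mol, the span's greatest distance from the median; the margin takes up the spread of the shift: how near a continuum model comes to a real solvent is another matter; with 0.5 kcal/mol of margin on 0.8 kcal/mol, eight cases of ten share the sign of the shift, while its size runs from +0.3 kcal/mol to +1.0 kcal/mol. With this step's own numbers the rule reads 5.7 kcal/mol plus 0.8 kcal/mol, or 6.5 kcal/mol; in the conductor-like model of toluene the calculation finds 6.6 kcal/mol, a distance of 0.1 kcal/mol, inside the margin; with nothing added the gap would be 0.9 kcal/mol.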